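Let me read the drawing. The step as drawn is `Cl[C:4]1=[CH:2]C[CH:7]=[CH:3]1.C/[N:8]=[CH:5]/c1cccc(F)c1>>C[N:8]1[C@H:7]2C[C@H:2]([C:4](Cl)=[CH:3]2)[C@H:5]1c1cccc(F)c1`. The chlorine sits on C4, an inner carbon of the diene, right next to C2. C2 and C7 are the two ends of the diene, and a methylene links them in the five-membered ring. On the other partner, a methyl group sits on N8, and C5 carries a phenyl ring with a fluorine on it.

Now I pair the atoms. C2-C5 forms. C7-N8 forms. Those are the two new bonds. C4-C3 rises to a double bond. C2-C4 drops to a single bond, and so does C3-C7. C5-N8 drops to a single bond as well. The chlorine stays on C4, and the methylene now bridges C2 and C7.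

The step drawn here, read from left to right, is a hetero-Diels-Alder reaction of a diene with a heterodienophile.

At the saddle point the reacting atoms form a ring of six atoms, and the shape is exo. The saddle point and the minima on both sides were optimised at B3LYP-D3(BJ)/def2-SVP. Every other level here is a single point on those geometries.

So I have three questions. How high is the barrier at that level? What is the reaction energy? What do the other two levels give for this one saddle point?

What follows is electronic energy at B3LYP-D3(BJ)/def2-SVP in the gas phase, with each barrier counted from the separated molecules, wherever nothing else is named.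

The calculation gives the step a 16.9 kcal/mol barrier at B3LYP-D3(BJ)/def2-SVP in the gas phase, in electronic energy, above the separated molecules. Across the whole step it finds a reaction energy of -16.0 kcal/mol at B3LYP-D3(BJ)/def2-SVP in the gas phase, in electronic energy, between the separate, relaxed molecules of the two sides.

I move on to the first single point. This one assigns the step a 22.0 kcal/mol barrier at M06-2X/def2-TZVP//B3LYP-D3(BJ)/def2-SVP in the gas phase, in electronic energy, above the separated molecules. For the two sides it has a reaction energy of -15.2 kcal/mol at M06-2X/def2-TZVP//B3LYP-D3(BJ)/def2-SVP in the gas phase, in electronic energy, between the separate, relaxed molecules of the two sides. I want the shift in one line. Set against B3LYP-D3(BJ)/def2-SVP, M06-2X/def2-TZVP//B3LYP-D3(BJ)/def2-SVP raises the barrier, counted from the separated molecules, by 5.1 kcal/mol; both barriers are in electronic energy in the gas phase.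

Now the second single point, on those very structures. Here the step has a 22.0 kcal/mol barrier at ωB97X-D/6-311+G(d,p)//B3LYP-D3(BJ)/def2-SVP in the gas phase, in electronic energy, above the separated molecules. Its two sides stand at a reaction energy of -18.6 kcal/mol at ωB97X-D/6-311+G(d,p)//B3LYP-D3(BJ)/def2-SVP in the gas phase, in electronic energy, between the separate, relaxed molecules of the two sides. One shift is left to state. Set against B3LYP-D3(BJ)/def2-SVP, ωB97X-D/6-311+G(d,p)//B3LYP-D3(BJ)/def2-SVP raises the barrier, counted from the separated molecules, by 5.1 kcal/mol; both barriers are in electronic energy in the gas phase.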